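I read the drawing before anything else. The reactant is `C=[C:4](C)[C:1](=O)C/[CH:3]=[CH:7]/N`. C1 is a ketone carbon. On one side it carries C4, an alkene carbon that also bears a methyl group and a terminal methylene. On the other side a methylene group links C1 to C3. C3 is double-bonded to C7, and C7 bears the amino group. The product is `C=[C:4](C)[C@H:7](N)[C@H:3]1C[C:1]1=O`. There C1, C3 and the linking methylene make a three-membered ring that keeps the carbonyl, and C7 now carries C4 beside its nitrogen.

So the list of changes is short. C1-C3 forms. C4-C7 forms. C1-C4 breaks. C7-C3 drops to a single bond. The reacting atoms C1, C3, C7 and C4 form a ring of four atoms at the transition state.

What would one expect from this alone? The forecaster reasoned that the amino group on C7 makes C3 nucleophilic, so that the attack of C3 on the ketone carbon should be the leading motion. It reasoned that positive character would then build at C7 and pull C4 across, so that the rupture at C1 should trail. The forecaster saw no plateau forced by the structures and expected a path in one stage. The forecaster judged the product to lie much above the reactant, so the transition state should be late. A four-membered array and a small ring with a carbonyl in it should make the barrier very high, the forecaster thought, and it committed to a value on that ground.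

Now I walk the path. I fix my terms: bond orders are Wiberg bond orders in the IAO basis. And for energies: unless something else is named, an energy here is an electronic energy at B3LYP-D3(BJ)/def2-SVP in the gas phase, and a barrier is counted from the minimum at the reactant end of the path.

I stop in the middle and look at the four-atom ring, the two new contacts and the bond that has to go. 50% into the stretch of the path in which the bonds change, the electronic energy at B3LYP-D3(BJ)/def2-SVP in the gas phase stands at 76.4 kcal/mol above the minimum at the reactant end of the path; C1-C3 is 1.64 Å long (bond order 0.62), C4-C7 is 2.16 Å long (0.22), C1-C4 is 1.81 Å long (0.67).

Where is the top? The transition state lies at 60% of the stretch of the path in which the bonds change. The calculation finds a barrier in electronic energy above the minimum at the reactant end of the path at B3LYP-D3(BJ)/def2-SVP in the gas phase that comes to 81.9 kcal/mol. A single point on the same geometry returns a barrier in electronic energy above the minimum at the reactant end of the path at ωB97M-V/def2-TZVP//B3LYP-D3(BJ)/def2-SVP in the gas phase that comes to 85.2 kcal/mol. On the height, the blind forecast of 46.0 kcal/mol for the barrier in electronic energy above the minimum at the reactant end of the path at B3LYP-D3(BJ)/def2-SVP in the gas phase was 35.9 kcal/mol too low.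

Next, the place of the saddle point among the bond changes. The blind forecast that the transition state would be late does not hold: judged by how far the bond changes have come, the transition state is central.

Which of the bonds at C1 moves sooner? I take their midpoints one at a time. C1-C3 is half changed at 43% of the stretch of the path in which the bonds change. C1-C4 is half changed at 58% of that stretch. As for the sequence, the blind forecast that C1-C3 would change before C1-C4 along the path holds: along the path C1-C4 lags behind C1-C3.

I go on to the product end and look at the same three distances again, with the small ring in view. 97% into the stretch of the path in which the bonds change, the electronic energy at B3LYP-D3(BJ)/def2-SVP in the gas phase stands at 50.8 kcal/mol above the minimum at the reactant end of the path; C1-C3 is 1.48 Å long (bond order 0.93), C4-C7 is 1.68 Å long (0.89), C1-C4 is 2.33 Å long (0.06).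

One question is left, the number of stages. The blind forecast that the path would run in one stage holds: along the path the bonds change in one stage.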